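Which groups sit at the reacting atoms of `CO[C:5]#[CH:8].C[S:1][OH:7]>>CO[C:5](=[CH2:8])[S@@:1](C)=[O:7]`? C5 of the alkyne carries a methoxy group, and C8, the other alkyne carbon, carries one hydrogen. In the sulfenic acid, S1 carries a methyl group and O7, and O7 carries H7.

The step drawn here, read from left to right, is a syn addition of a sulfenic acid to an alkyne over five centres, giving the vinyl sulfoxide.

Which bonds change? The O7-H7 bond breaks, and H7 passes to C8, where the C8-H7 bond forms. The C5-S1 bond forms in the same step. C8-C5, a triple bond in the alkyne, drops to a double bond. The sulfur-oxygen bond, single in the acid, is drawn double in the product.

What stands at these atoms in the product? C8 is a methylene end, with the former H7 beside its original hydrogen. S1 is drawn as a stereocentre.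

A solvent model enters by single points alone, on the geometries optimised in the gas phase; the barriers told here are electronic energies, all at B3LYP-D3(BJ)/def2-SVP; every barrier is taken from the separated molecules.

From the gas phase to a conductor-like polarizable continuum model of acetonitrile this step's barrier goes from 2.8 kcal/mol to 5.7 kcal/mol; that makes a shift of +2.9 kcal/mol.

In the class as counted, 338 steps, eight of ten shifts lie from +2.3 kcal/mol to +3.7 kcal/mol, around a median of +3.0 kcal/mol; this step belongs to those counted and lies within that span.

With a further step of the class in view, the class's rule gives that step's barrier in the conductor-like model of acetonitrile as the one in the gas phase plus 3.0 kcal/mol; the margin that goes with the estimate is 0.7 kcal/mol (so far does the span reach from its median); the margin tells how well the one medium's barrier can stand in for the other's, nothing on the continuum model's accuracy.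

Worked through for this step, 2.8 kcal/mol plus 3.0 kcal/mol equals 5.8 kcal/mol; in the conductor-like model of acetonitrile the calculation finds 5.7 kcal/mol; the gap, 0.1 kcal/mol, lies inside the margin; without the 3.0 kcal/mol of the rule the gap is 2.9 kcal/mol.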